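Exam question: how high is the barrier of this step at each of four levels of theory, with all structures taken from one of them, and how far does each other level lie from that one?

In `CC(=O)C[CH2:6][C:3](C)(C)[Se@@:1](C)=[O:5]` the selenium atom Se1 bears a methyl group and the oxygen O5, and it is bonded to C3, a carbon with two methyl groups of its own. Next to C3 stands C6, a methylene carbon that holds H6 and is joined through one other methylene group to a ketone carbonyl.

The step is drawn as `CC(=O)C[CH2:6][C:3](C)(C)[Se@@:1](C)=[O:5]>>CC(=O)C[CH:6]=[C:3](C)C.C[Se:1][OH:5]`.

Reading across the arrow, H6 passes from C6 to O5, and Se1 leaves C3 with O5 still attached. So H6-O5 forms, H6-C6 breaks and C3-Se1 breaks, while C6-C3 rises to a double bond and Se1-O5 drops to a single bond. The ketone carbonyl and the chain leading to it take no part in these changes, and the selenium fragment departs as `C[Se]O`.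

The step drawn here, read from left to right, is a selenoxide syn elimination.

The saddle point and the minima on both sides were optimised at B3LYP-D3(BJ)/def2-SVP, and every other level is a single point on those geometries. What does B3LYP-D3(BJ)/6-31G(d) do to the barrier, with the same functional on another basis set? What does ωB97X-D/def2-SVP do, with another functional on the same basis set? And what does M06-2X/def2-TZVP do, where functional and basis set both differ?

The setting, unless another is named: electronic energy, B3LYP-D3(BJ)/def2-SVP, the gas phase, with a barrier measured from the reactant at its lowest located minimum.

Take the exchange of basis set: with B3LYP-D3(BJ)/def2-SVP as the reference, B3LYP-D3(BJ)/6-31G(d)//B3LYP-D3(BJ)/def2-SVP gives a barrier, counted from the reactant at its lowest located minimum, that is 2.5 kcal/mol higher, in electronic energy in the gas phase. For the exchange of functional on the same basis set, with B3LYP-D3(BJ)/def2-SVP as the reference, ωB97X-D/def2-SVP//B3LYP-D3(BJ)/def2-SVP gives a barrier, counted from the reactant at its lowest located minimum, that is 5.9 kcal/mol higher, in electronic energy in the gas phase. Where functional and basis set both differ, with B3LYP-D3(BJ)/def2-SVP as the reference, M06-2X/def2-TZVP//B3LYP-D3(BJ)/def2-SVP gives a barrier, counted from the reactant at its lowest located minimum, that is 10.1 kcal/mol higher, in electronic energy in the gas phase.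

Now the barriers themselves, in the same order. The geometry's own level has a barrier that comes to 15.5 kcal/mol in electronic energy above the reactant at its lowest located minimum at B3LYP-D3(BJ)/def2-SVP in the gas phase. The same functional on the other basis set has a barrier that comes to 18.0 kcal/mol in electronic energy above the reactant at its lowest located minimum at B3LYP-D3(BJ)/6-31G(d)//B3LYP-D3(BJ)/def2-SVP in the gas phase. Another functional on the same basis set brings a barrier that comes to 21.4 kcal/mol in electronic energy above the reactant at its lowest located minimum at ωB97X-D/def2-SVP//B3LYP-D3(BJ)/def2-SVP in the gas phase. The pair that differs in both has a barrier that comes to 25.6 kcal/mol in electronic energy above the reactant at its lowest located minimum at M06-2X/def2-TZVP//B3LYP-D3(BJ)/def2-SVP in the gas phase.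

What separates the reactant from the two products at these four levels? The reference here is a reaction energy of 4.0 kcal/mol in electronic energy between the separate, relaxed molecules of the two sides at B3LYP-D3(BJ)/def2-SVP in the gas phase. The same functional on the other basis set has a reaction energy of 6.0 kcal/mol in electronic energy between the separate, relaxed molecules of the two sides at B3LYP-D3(BJ)/6-31G(d)//B3LYP-D3(BJ)/def2-SVP in the gas phase. Another functional on the same basis set brings a reaction energy of 3.3 kcal/mol in electronic energy between the separate, relaxed molecules of the two sides at ωB97X-D/def2-SVP//B3LYP-D3(BJ)/def2-SVP in the gas phase. The pair that differs in both has a reaction energy of 2.3 kcal/mol in electronic energy between the separate, relaxed molecules of the two sides at M06-2X/def2-TZVP//B3LYP-D3(BJ)/def2-SVP in the gas phase.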